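`O=C[C:9]1([C:3](=O)[N:2]=[N+:6]=[N-:1])CC1`

Which bonds have to be made and broken between C9, C3, N2 and N6? You read them off the reaction as drawn: `O=C[C:9]1([C:3](=O)[N:2]=[N+:6]=[N-:1])CC1>>[N:1]#[N:6].O=C[C:9]1([N:2]=[C:3]=O)CC1`. As drawn, from left to right, this step is a Curtius rearrangement.

Start on the left, where you have one molecule, an acyl azide. Its carbon skeleton holds a three-membered ring. What sits at C9? This ring atom carries a formyl group and C3, the carbonyl carbon of the acyl azide. C3 has a double bond to its oxygen and a single bond to N2. From N2 the chain runs on through N6, which bears the formal positive charge, to N1, which bears the formal negative charge.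

On the right you have two molecules: dinitrogen, made of N1 and N6, and an isocyanate. What is new there? C9-N2 forms, a bond that the left side lacks. And what is gone? C9-C3 breaks, and N2-N6 breaks. Now look at the isocyanate group: N2 is bonded to C9 and to C3, and C3 is bonded to its oxygen by a double bond. C3-N2 rises to a double bond. N6-N1, drawn double in the azide, is a triple bond in dinitrogen. Neither product carries a formal charge.

The geometries come from B3LYP-D3(BJ)/def2-SVP and stay the same at both levels; all energies are electronic energies in the gas phase; by reaction energy is meant the difference between the separate, relaxed molecules of the two sides. For this step the calculation gives a reaction energy of -43.1 kcal/mol at B3LYP-D3(BJ)/def2-SVP and of -52.1 kcal/mol at ωB97M-V/def2-TZVP, a shift of -9.0 kcal/mol. In this class, with 224 steps counted, the median shift is -9.1 kcal/mol and eight of ten fall between -9.6 kcal/mol and -8.6 kcal/mol; among those counted, this step lies inside that span. Given a further step of the class, its reaction energy at B3LYP-D3(BJ)/def2-SVP less 9.1 kcal/mol stands for the one at ωB97M-V/def2-TZVP, usually to within 0.5 kcal/mol, that span's farthest reach from its median; that margin is on the change of level alone. Worked on this step, -43.1 kcal/mol less 9.1 kcal/mol makes -52.2 kcal/mol, where ωB97M-V/def2-TZVP gives -52.1 kcal/mol; 0.1 kcal/mol apart, inside the margin.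

How often such an estimate holds was counted on some computed cases of the class; for further cases it may hold less often.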